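In `COC(OC)[C@H:5]([CH:6]=[CH2:4])[N+:2](C)(C)[O-:8]>>COC(OC)/[CH:5]=[CH:6]/[CH2:4][O:8][N:2](C)C`, you have to make C4-O8 and break C5-N2. As drawn, from left to right, this step is a [2,3]-Meisenheimer rearrangement of an allylic amine oxide. What do you have on the left? The molecule `[CH2:4]=[CH:6][C@@H:5](C(OC)OC)[N+:2](C)(C)[O-:8]` is an amine oxide: N2 carries a formal positive charge and two methyl groups, and O8, bound to N2 alone, carries a formal negative charge. Where is N2 attached? At C5, a stereocentre that also bears one hydrogen, a dimethoxymethyl group and a vinyl group, whose inner carbon is C6 and whose terminal methylene carbon is C4. And what do you have on the right? The molecule `COC(/[CH:5]=[CH:6]/[CH2:4][O:8][N:2](C)C)OC` is neutral, with no formal charge on any atom. O8 now links N2 to the methylene carbon C4. What happens along the carbon chain? C4-C6 drops to a single bond, and C6-C5 rises to a double bond, drawn trans, with the dimethoxymethyl group on C5 and C4 on C6. And C5 itself? It is now an alkene carbon with one hydrogen, and its stereocentre is gone. Electronic energies in the gas phase are used throughout; both levels are run on one set of geometries, from B3LYP-D3(BJ)/def2-SVP; reaction energies are differences between the reactant and the product, each at its lowest located minimum. At B3LYP-D3(BJ)/def2-SVP this step's reaction energy is -14.2 kcal/mol; at B3LYP-D3(BJ)/def2-TZVP it is -12.0 kcal/mol: a shift of +2.2 kcal/mol. Within the class, over 91 counted steps, the shift has a median of +3.5 kcal/mol, eight of ten from +2.6 kcal/mol to +4.5 kcal/mol; among those counted, this step lies under that span. Given a further step of the class, add 3.5 kcal/mol to the value at B3LYP-D3(BJ)/def2-SVP, and the result estimates that step's reaction energy at B3LYP-D3(BJ)/def2-TZVP, give or take 1.0 kcal/mol, as far as that span reaches from the median; the margin is on the shift between the two levels alone, not on how accurate either level is. On this step: -14.2 kcal/mol plus 3.5 kcal/mol gives -10.7 kcal/mol; the value computed at B3LYP-D3(BJ)/def2-TZVP is -12.0 kcal/mol; the two values lie 1.3 kcal/mol apart, outside the margin; without the median shift the two values lie 2.2 kcal/mol apart.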